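Bonds to make and break in `CCC[CH2:9][OH:5].C1CC1[N:3]=[CH2:4]>>CCC[CH:9]=[O:5].C1CC1[NH:3][CH3:4]`: H9-C4 and H5-N3 form, H9-C9 and O5-H5 break. The step drawn here, read from left to right, is an uncatalysed transfer of two hydrogens from an alcohol to an imine. The alcohol is `CCC[CH2:9][OH:5]`: O5 carries H5 and is joined to C9, and C9 carries H9, one further hydrogen and a propyl chain. The imine is `[CH2:4]=[N:3]C1CC1`: a double bond joins C4 and N3, C4 is a methylene end with two hydrogens, and N3 carries a cyclopropyl group, a three-membered ring joined to N3 through one ring carbon. H9 passes from C9 to C4, and H5 passes from O5 to N3. C9-O5 rises to a double bond, and this gives the aldehyde `CCC[CH:9]=[O:5]`, where O5 has no hydrogen and C9 has one. C4-N3 drops to a single bond, and this gives the amine `[CH3:4][NH:3]C1CC1`, where C4 is a methyl group and N3 bears the former H5.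

The barriers told here are electronic energies, all at B3LYP-D3(BJ)/def2-SVP; each barrier stands above the separated molecules; nothing was optimised in a solvent model: the gas-phase geometries are kept, and the energy in such a model is computed on them as they are. For this step the calculation gives a barrier of 19.2 kcal/mol in the gas phase and of 20.6 kcal/mol in a conductor-like polarizable continuum model of acetonitrile; that makes a shift of +1.4 kcal/mol. With 167 steps of this class counted, the median shift of the barrier is +1.3 kcal/mol; eight of ten lie between +0.6 kcal/mol and +1.9 kcal/mol; this step, itself counted, lies within that span. When a further step of the class is taken up, the class's rule gives that step's barrier in the conductor-like model of acetonitrile as the one in the gas phase plus 1.3 kcal/mol; the margin on that is 0.7 kcal/mol (so far does the span reach from its median); the margin speaks of the shift alone and leaves open whether the continuum model is right; with 0.7 kcal/mol of margin on 1.3 kcal/mol, eight cases of ten share the sign of the shift, while its size runs from +0.6 kcal/mol to +1.9 kcal/mol. On the present step 19.2 kcal/mol plus 1.3 kcal/mol comes out at 20.5 kcal/mol; the calculation in the conductor-like model of acetonitrile gives 20.6 kcal/mol; the two lie 0.1 kcal/mol apart, inside the margin; the barrier in the gas phase, left as it is, lies 1.4 kcal/mol from the value computed in the conductor-like model of acetonitrile. On the same geometries the more reliable ωB97M-V/def2-TZVP gives this step a gas-phase barrier of 29.6 kcal/mol.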